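I start with what is drawn. The starting structure is `N/[C:4](O)=[CH:8]/[C:7]([CH:3]=O)=[CH2:5]`. C4 carries an amino group and a hydroxy group. C4 is double-bonded to C8. C8 is a methine carbon, and its other neighbour is C7. C7 bears two things: the formyl group, whose carbon is C3, and a terminal methylene, C5.

Now the two paths. Path 1 is written as `N/[C:4](O)=[CH:8]/[C:7]([CH:3]=O)=[CH2:5]>>N[C@:4](O)([CH:3]=O)[CH:8]=[C:7]=[CH2:5]`. Path 2 is written as `N/[C:4](O)=[CH:8]/[C:7]([CH:3]=O)=[CH2:5]>>N[C:4](O)([CH:3]=O)[CH:8]=[C:7]=[CH2:5]`. The two paths are one and the same reaction, which gives both enantiomers of the product. Any gap between their numbers comes only from the shapes of the structures computed, not from the hand or stereo mark drawn. I go through the bonds one by one. C7-C3 breaks. C4-C3 forms. The formyl group moves from one carbon to another, with C8 between them. C4-C8 drops to a single bond. C7-C8 rises to a double bond. C5 stays attached to C7 by its drawn double bond, and C7 ends as the middle carbon of an allene. I find the same list of bonds on both paths. Only the way the product is written differs. Path 1 ends at `[CH2:5]=[C:7]=[CH:8][C@@:4](N)(O)[CH:3]=O`, with a stated handedness at C4. Path 2 ends at `[CH2:5]=[C:7]=[CH:8][C:4](N)(O)[CH:3]=O`, with that handedness left open. In the product C4 holds four different groups: amino, hydroxy, formyl and the allenyl arm.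

What would one expect from this alone? The forecaster reasoned that the pair is one reaction written twice. It reasoned that C4 becomes a stereocentre from a flat precursor, so that the two sides of the reactant should be mirror images and should be attacked with equal ease. The forecaster argued that a transition state leading to one handedness would have a mirror partner leading to the other, and that an electronic energy could not tell the two apart. The forecaster concluded that path 2 should be one of these mirror paths or their common description. Any leftover difference was expected to be numerical noise from small movements of the hydroxy and amino hydrogens.

I commit to the convention before any energy: the level is ωB97M-V/def2-TZVP//B3LYP-D3(BJ)/def2-SVP in the gas phase and the energies are given in electronic energy, unless something else is named; a barrier is counted from the minimum at the reactant end of the path. On the two barriers, the blind forecast that the two barriers would come out about the same holds: the barrier in electronic energy above the minimum at the reactant end of the path at ωB97M-V/def2-TZVP//B3LYP-D3(BJ)/def2-SVP in the gas phase on path 1, 86.5 kcal/mol, and that on path 2, 86.5 kcal/mol, are about the same.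

Now I follow the migrating carbon to the saddle point. Four of the five labelled atoms form a ring there: C3, C4, C8 and C7. C5 lies outside that ring. How do the two bonds to C3 stand on path 1? In the optimised structure, C7-C3 at the transition state of path 1, 1.88 Å, is longer than C4-C3, 1.84 Å. I turn to path 2 and ask the same thing; there, C4-C3 at the transition state of path 2, 1.84 Å, is shorter than C7-C3, 1.88 Å.

Lengths are one measure, and bond orders are another. A word on terms: by bond order is meant the Wiberg bond order in the IAO basis, at B3LYP-D3(BJ)/def2-SVP. With that measure in hand, at the transition state of path 1, C7-C3 and C4-C3 are about equally far along. Likewise, C7-C3 and C4-C3 are about equally far along at the transition state of path 2. As for where the saddle point lies along the way, the transition state is central in both paths. Setting the paths side by side, the two paths are about the same in the C4-C3 distance, the C7-C3 distance, the share of its change in bond order that C4-C3 has made and the share of its change in bond order that C7-C3 has made, all at the transition state.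

Next I look at the far end of each path. For the products, the reaction energy in electronic energy between the minima at the two ends of the path at ωB97M-V/def2-TZVP//B3LYP-D3(BJ)/def2-SVP in the gas phase on path 1, 30.6 kcal/mol, and that on path 2, 30.6 kcal/mol, are about the same.

I check the geometry's own level as well. Path 1 has a barrier of 92.1 kcal/mol in electronic energy above the minimum at the reactant end of the path at B3LYP-D3(BJ)/def2-SVP in the gas phase on path 1. Path 2 has a barrier of 92.1 kcal/mol in electronic energy above the minimum at the reactant end of the path at B3LYP-D3(BJ)/def2-SVP in the gas phase on path 2.

That leaves the gap between the two calculations. Computed, the barrier in electronic energy above the minimum at the reactant end of the path at ωB97M-V/def2-TZVP//B3LYP-D3(BJ)/def2-SVP in the gas phase of path 2 and that of path 1 lie 0.0 kcal/mol apart, which counts as about the same. My last step is the ranking, and here path 1 and path 2 are the same reaction, so there is no winner to name.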